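`C[C:5](=[O:4])[N-:3][N+:7]#[C:1]C(F)(F)F`

One bond has to be made here, C1-O4, and none has to be broken, as you can read from the drawing: `C[C:5](=[O:4])[N-:3][N+:7]#[C:1]C(F)(F)F>>C[c:5]1[o:4][c:1](C(F)(F)F)[n:7][n:3]1`. What else changes on the way across? C5-O4 drops to a single bond, N3-C5 rises to a double bond, and C1-N7, drawn triple on the left, drops to a double bond. On the left you see a negative charge on N3 and a positive charge on N7. On the right stands a neutral molecule, `Cc1nnc(C(F)(F)F)o1`. Its ring has five atoms. The step drawn here, read from left to right, is a ring closure of an N-acyl nitrile imine to a 1,3,4-oxadiazole.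

So what do you want to know? How high is the saddle point on this path? And when somebody quotes you "the barrier", which number are you getting? Does it depend on the kind of energy, and on the level of theory?

Let us fix our terms. What follows is electronic energy at ωB97M-V/def2-TZVP on geometries from B3LYP-D3(BJ)/def2-SVP in the gas phase wherever nothing else is named, with each barrier counted from the reactant at its lowest located minimum. For this saddle point the calculation finds a 6.3 kcal/mol barrier in electronic energy above the reactant at its lowest located minimum at ωB97M-V/def2-TZVP//B3LYP-D3(BJ)/def2-SVP in the gas phase.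

Now take the kinds of energy one at a time. What does zero-point energy do? The same saddle point comes with a 5.9 kcal/mol barrier in electronic energy with zero-point energy above the reactant at its lowest located minimum at ωB97M-V/def2-TZVP//B3LYP-D3(BJ)/def2-SVP in the gas phase. And enthalpy? Here you read a 5.4 kcal/mol barrier in enthalpy above the reactant at its lowest located minimum at ωB97M-V/def2-TZVP//B3LYP-D3(BJ)/def2-SVP in the gas phase.

The free energy of activation is the difference in Gibbs free energy between the saddle point and the reactant, the quantity that transition state theory connects to a rate constant. What does it come to here? The harmonic treatment brings a 6.8 kcal/mol barrier in free energy (harmonic, 1 atm) above the reactant at its lowest located minimum at ωB97M-V/def2-TZVP//B3LYP-D3(BJ)/def2-SVP in the gas phase. Change the standard state and you have a 6.8 kcal/mol barrier in free energy (harmonic, 1 M) above the reactant at its lowest located minimum at ωB97M-V/def2-TZVP//B3LYP-D3(BJ)/def2-SVP in the gas phase. Now the low modes: the treatment after Grimme brings a 6.6 kcal/mol barrier in free energy (low modes after Grimme, 1 atm) above the reactant at its lowest located minimum at ωB97M-V/def2-TZVP//B3LYP-D3(BJ)/def2-SVP in the gas phase. With the other standard state, you have a 6.6 kcal/mol barrier in free energy (low modes after Grimme, 1 M) above the reactant at its lowest located minimum at ωB97M-V/def2-TZVP//B3LYP-D3(BJ)/def2-SVP in the gas phase.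

What happens if you keep the geometries and change the level? The barrier in electronic energy above the reactant at its lowest located minimum in the gas phase, always with the saddle point and the minima on both sides as optimised at B3LYP-D3(BJ)/def2-SVP, comes to 8.5 kcal/mol at B3LYP-D3(BJ)/def2-SVP, 7.1 kcal/mol at B3LYP/6-31G(d), 6.4 kcal/mol at B3LYP-D3(BJ)/6-31G(d), 8.1 kcal/mol at B3LYP-D3(BJ)/def2-TZVP and 6.3 kcal/mol at ωB97M-V/def2-TZVP. How does each compare with the level that supplied the geometries? Take the first case: in electronic energy in the gas phase, the change from B3LYP-D3(BJ)/def2-SVP to B3LYP/6-31G(d)//B3LYP-D3(BJ)/def2-SVP lowers the barrier, counted from the reactant at its lowest located minimum, by 1.4 kcal/mol. Take the second: in electronic energy in the gas phase, the change from B3LYP-D3(BJ)/def2-SVP to B3LYP-D3(BJ)/6-31G(d)//B3LYP-D3(BJ)/def2-SVP lowers the barrier, counted from the reactant at its lowest located minimum, by 2.1 kcal/mol. And the third: in electronic energy in the gas phase, the change from B3LYP-D3(BJ)/def2-SVP to B3LYP-D3(BJ)/def2-TZVP//B3LYP-D3(BJ)/def2-SVP moves the barrier, counted from the reactant at its lowest located minimum, by 0.3 kcal/mol, which counts as about the same.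

Where does the step lead? The path has a reaction energy of -36.9 kcal/mol in electronic energy between the minima at the two ends of the path at B3LYP-D3(BJ)/def2-SVP in the gas phase. The step shows a reaction energy of -47.9 kcal/mol in electronic energy between the minima at the two ends of the path at ωB97M-V/def2-TZVP//B3LYP-D3(BJ)/def2-SVP in the gas phase.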